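`CC(=O)c1ccc([C:3]2=[C:5](Cl)[C:6](=[O:10])[C:1](=[O:4])[O:9]2)cc1>>CC(=O)c1ccc([C:3]([C:5](Cl)=[C:6]=[O:10])=[O:9])cc1.[C-:1]#[O+:4]`

`CC(C)O[C:3]1=[C:5](Cl)[C:6](=[O:10])[C:1](=[O:4])[O:9]1>>CC(C)O[C:3]([C:5](Cl)=[C:6]=[O:10])=[O:9].[C-:1]#[O+:4]`

Each of the two reactions drawn here, read from left to right, is a loss of carbon monoxide from a furan-2,3-dione to an alpha-oxoketene.

Both reactions start from the same core. Each reactant is a five-membered ring of one oxygen and four carbons, with two carbonyl groups side by side and a ring double bond that bears a chlorine. In the labels, O9 is the ring oxygen, C1 carries the carbonyl oxygen O4, C6 carries the carbonyl oxygen O10, C5 carries the chlorine, and C3 is joined to O9 and C5. In both members, two bonds break: O9-C1 and C1-C6. No bond forms between atoms that were not already joined. C1 leaves the ring with O4 still attached, and C1-O4 rises to a triple bond in carbon monoxide. The remaining ring atoms open into a chain. O9-C3 rises to a double bond, C5-C3 drops to a single bond, and C6-C5 rises to a double bond. That gives a ketene unit of C5, C6 and O10, with the chlorine still on C5.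

The one difference is the group on C3. In the 4-acetylphenyl member, C3 is joined to a benzene ring that has an acetyl group at the opposite ring position, and the open-chain product is a ketone at C3. In the isopropoxy member, C3 is joined to the oxygen of the isopropoxy group, and the open-chain product is an ester at C3. Either group sits directly on C3, an atom whose bonds to O9 and C5 change order, and next to O9, one end of the breaking O9-C1 bond.

Every barrier below is an electronic energy in the gas phase; one set of geometries, from B3LYP-D3(BJ)/def2-SVP, serves both levels; no lower barrier is named where the two lie within 1.0 kcal/mol; either member's barrier starts from the reactant at its lowest located minimum.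

At B3LYP-D3(BJ)/def2-SVP one finds a barrier of 35.0 kcal/mol for the 4-acetylphenyl member and of 21.1 kcal/mol for the isopropoxy member: the isopropoxy member has the lower barrier, by 13.9 kcal/mol.

For the 4-acetylphenyl member the barrier at B3LYP-D3(BJ)/def2-TZVP is 31.3 kcal/mol, for the isopropoxy member it is 17.4 kcal/mol; between the two lies a gap of 13.9 kcal/mol, the isopropoxy member being the lower.

The 4-acetylphenyl member's barrier moves by -3.7 kcal/mol from B3LYP-D3(BJ)/def2-SVP to B3LYP-D3(BJ)/def2-TZVP, the isopropoxy member's by -3.7 kcal/mol: taken as the isopropoxy member's barrier less the 4-acetylphenyl member's, the gap is -13.9 kcal/mol before the change and after, the same to the tenth.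

With 365 pairs of 258 reactions of this class counted, a gap moves by 0.2 kcal/mol in the median where a barrier moves by 3.5 kcal/mol (sizes alone), and by 0.7 kcal/mol or less in eight pairs of ten; counted over the 208 pairs whose gap is called at B3LYP-D3(BJ)/def2-SVP: the same order at B3LYP-D3(BJ)/def2-TZVP in 191, the other order in none, too close to call in 17; this pair is one of those counted.

Where a further pair of the class comes in, the estimate of the gap at B3LYP-D3(BJ)/def2-TZVP is the gap at B3LYP-D3(BJ)/def2-SVP, to within 0.7 kcal/mol in eight cases of ten; a barrier by itself moves by 3.5 kcal/mol in the median, at least twice as far as a gap (0.2 kcal/mol); what is counted is what the change of level does to a pair's gap, not the error of either level.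

For this pair the gap's move is 0.0 kcal/mol: within the 0.7 kcal/mol that covers eight cases of ten; the order of the two holds, with the isopropoxy member the lower at B3LYP-D3(BJ)/def2-SVP as at B3LYP-D3(BJ)/def2-TZVP.

How often such an estimate holds was counted on some computed cases of the class; for further cases it may hold less often.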